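In `C[C:1](=[O:9])[CH:2]=[C:4]=[O:10].c1csc([C:3]#[CH:6])c1>>C[c:1]1[o:9][c:3](-c2cccs2)[cH:6][c:4](=[O:10])[cH:2]1`, the carbonyl carbon C1 carries a methyl group and the oxygen O9, and its neighbour C2 bears one hydrogen and links C1 to the ketene carbon C4, which holds O10. On the other partner, C3 carries the thiophene ring and the terminal carbon C6 carries a hydrogen. As drawn, from left to right, this step is a [4+2] cycloaddition of an alpha-oxoketene with an alkyne to a 4H-pyran-4-one. The new bonds are O9-C3 and C4-C6. The drawn product holds a six-membered ring with one oxygen atom in it.

The forecaster expected C4 to be strongly electrophilic and the terminal carbon C6 to be the more nucleophilic end of the alkyne. It reasoned that an alkyne would be a poorer partner than an alkene. The forecaster expected the electrophilic ketene and donation from the thienyl group to offset part of that handicap. For the overall change it reasoned that two pi bonds would be traded for two sigma bonds, and that a conjugated ring would form. That exchange should make the step exothermic.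

How high does the saddle point stand? Energies are given in electronic energy at ωB97M-V/def2-TZVP//B3LYP-D3(BJ)/def2-SVP in the gas phase, unless something else is named, and a barrier is counted from the separated molecules. On that convention the calculation gives a barrier of 16.7 kcal/mol in electronic energy above the separated molecules at ωB97M-V/def2-TZVP//B3LYP-D3(BJ)/def2-SVP in the gas phase. The blind forecast of 23.0 kcal/mol for the barrier in electronic energy above the separated molecules at ωB97M-V/def2-TZVP//B3LYP-D3(BJ)/def2-SVP in the gas phase came out 6.3 kcal/mol too high.

Zero-point energy comes next, with a barrier of 17.4 kcal/mol in electronic energy with zero-point energy above the separated molecules at ωB97M-V/def2-TZVP//B3LYP-D3(BJ)/def2-SVP in the gas phase. Enthalpy brings a barrier of 17.1 kcal/mol in enthalpy above the separated molecules at ωB97M-V/def2-TZVP//B3LYP-D3(BJ)/def2-SVP in the gas phase. Free energy shows a barrier of 29.7 kcal/mol in free energy (harmonic, 1 atm) above the separated molecules at ωB97M-V/def2-TZVP//B3LYP-D3(BJ)/def2-SVP in the gas phase. The treatment of low modes after Grimme gives a barrier of 30.9 kcal/mol in free energy (low modes after Grimme, 1 atm) above the separated molecules at ωB97M-V/def2-TZVP//B3LYP-D3(BJ)/def2-SVP in the gas phase. The standard state of a dissolved species is a fixed reference concentration, the molar one, where a gas is referred to a fixed pressure. On that footing the harmonic treatment yields a barrier of 27.8 kcal/mol in free energy (harmonic, 1 M) above the separated molecules at ωB97M-V/def2-TZVP//B3LYP-D3(BJ)/def2-SVP in the gas phase. The Grimme treatment on the same footing yields a barrier of 29.0 kcal/mol in free energy (low modes after Grimme, 1 M) above the separated molecules at ωB97M-V/def2-TZVP//B3LYP-D3(BJ)/def2-SVP in the gas phase.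

Turning to the level of theory, the barrier in electronic energy above the separated molecules in the gas phase, always with the saddle point and the minima on both sides as optimised at B3LYP-D3(BJ)/def2-SVP, comes to 8.3 kcal/mol at B3LYP-D3(BJ)/def2-SVP, 15.4 kcal/mol at M06-2X/6-311+G(d,p), 13.0 kcal/mol at M06-2X/6-31G(d), 17.0 kcal/mol at ωB97X-D/def2-TZVP and 16.7 kcal/mol at ωB97M-V/def2-TZVP. Set against the geometry's own level, in electronic energy in the gas phase, the change from B3LYP-D3(BJ)/def2-SVP to M06-2X/6-31G(d)//B3LYP-D3(BJ)/def2-SVP raises the barrier, counted from the separated molecules, by 4.7 kcal/mol. In electronic energy in the gas phase, the change from B3LYP-D3(BJ)/def2-SVP to M06-2X/6-311+G(d,p)//B3LYP-D3(BJ)/def2-SVP raises the barrier, counted from the separated molecules, by 7.1 kcal/mol. In electronic energy in the gas phase, the change from B3LYP-D3(BJ)/def2-SVP to ωB97X-D/def2-TZVP//B3LYP-D3(BJ)/def2-SVP raises the barrier, counted from the separated molecules, by 8.7 kcal/mol.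

Solvent comes last, on the geometry's own level. Going from the gas phase to a conductor-like polarizable continuum model of toluene at B3LYP-D3(BJ)/def2-SVP, in electronic energy, moves the barrier, counted from the separated molecules, by 0.6 kcal/mol, which counts as about the same. Going from the gas phase to the SMD (solvation model based on density) continuum model of toluene at B3LYP-D3(BJ)/def2-SVP, in electronic energy, moves the barrier, counted from the separated molecules, by 0.2 kcal/mol, which counts as about the same. Going from the gas phase to the SMD (solvation model based on density) continuum model of acetonitrile at B3LYP-D3(BJ)/def2-SVP, in electronic energy, moves the barrier, counted from the separated molecules, by 0.6 kcal/mol, which counts as about the same.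

The step ends with a reaction energy of -55.1 kcal/mol in electronic energy between the minima at the two ends of the path at ωB97M-V/def2-TZVP//B3LYP-D3(BJ)/def2-SVP in the gas phase. The geometry's own level has a reaction energy of -58.9 kcal/mol in electronic energy between the minima at the two ends of the path at B3LYP-D3(BJ)/def2-SVP in the gas phase. The calculation also finds a reaction energy of -57.9 kcal/mol in electronic energy between the separate, relaxed molecules of the two sides at ωB97M-V/def2-TZVP//B3LYP-D3(BJ)/def2-SVP in the gas phase. The blind forecast of -55.0 kcal/mol for the reaction energy in electronic energy between the separate, relaxed molecules of the two sides at ωB97M-V/def2-TZVP//B3LYP-D3(BJ)/def2-SVP in the gas phase came out 2.9 kcal/mol too high.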